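`O=[C:4]1[CH2:3][CH:9]=[CH:5][C@H:7](c2ccco2)[O:1]1`

Two bonds of the ring have to break, C3-C4 and C7-O1. The other changes fall on atom pairs that are already bonded: C3-C9 rises to a double bond, C5-C7 rises to a double bond, C9-C5 drops to a single bond, and O1-C4 rises to a double bond. Written with its labels, the step is `O=[C:4]1[CH2:3][CH:9]=[CH:5][C@H:7](c2ccco2)[O:1]1>>O=[C:4]=[O:1].c1coc(/[CH:7]=[CH:5]\[CH:9]=[CH2:3])c1`. The ring of the reactant, `O=[C:4]1[CH2:3][CH:9]=[CH:5][C@H:7](c2ccco2)[O:1]1`, has six atoms as drawn: O1, C4, C3, C9, C5 and C7. C4 carries the carbonyl oxygen outside the ring, C3 is the methylene carbon, and C7 carries a hydrogen and the furan ring. Once both breaks are complete, C4 leaves with O1 and the carbonyl oxygen as carbon dioxide. The carbons C3, C9, C5 and C7 stay behind as an open chain, the diene `[CH2:3]=[CH:9]/[CH:5]=[CH:7]\c1ccco1`, with the furan ring at its C7 end. The stereocentre at C7 is gone from the product as drawn.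

The step drawn here, read from left to right, is a retro-hetero-Diels-Alder loss of carbon dioxide from a 3,6-dihydro-2-pyranone to a diene.

How high is the saddle point between these structures? From which minimum is that height to be counted? And what becomes of the number when the geometries stay as they are and the energy comes from another method?

The level is ωB97M-V/def2-TZVP//B3LYP-D3(BJ)/def2-SVP in the gas phase and the energies are given in electronic energy, unless something else is named; a barrier is counted from the reactant at its lowest located minimum. For the saddle point of this step, the calculation arrives at a barrier of 45.0 kcal/mol in electronic energy above the reactant at its lowest located minimum at ωB97M-V/def2-TZVP//B3LYP-D3(BJ)/def2-SVP in the gas phase.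

The reactant end of the path is a starting point of its own, the minimum reached by following the path from the saddle point towards the reactant. That start gives a barrier of 45.0 kcal/mol in electronic energy above the minimum at the reactant end of the path at ωB97M-V/def2-TZVP//B3LYP-D3(BJ)/def2-SVP in the gas phase.

The saddle point and the minima form one set of geometries, and the energy can be evaluated on that set by other methods. With the saddle point and the minima on both sides kept as optimised at B3LYP-D3(BJ)/def2-SVP, the barrier in electronic energy above the reactant at its lowest located minimum in the gas phase comes to 35.7 kcal/mol at B3LYP-D3(BJ)/def2-SVP, 35.3 kcal/mol at B3LYP/6-31G(d), 41.1 kcal/mol at ωB97X-D/6-311+G(d,p), 42.2 kcal/mol at ωB97X-D/def2-TZVP and 45.0 kcal/mol at ωB97M-V/def2-TZVP.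

Each of these methods can then be set against the level that produced the geometries. Beginning with the method next in that series, going from B3LYP-D3(BJ)/def2-SVP to B3LYP/6-31G(d)//B3LYP-D3(BJ)/def2-SVP, in electronic energy in the gas phase, moves the barrier, counted from the reactant at its lowest located minimum, by 0.4 kcal/mol, which counts as about the same. The next comparison is this one: going from B3LYP-D3(BJ)/def2-SVP to ωB97X-D/6-311+G(d,p)//B3LYP-D3(BJ)/def2-SVP, in electronic energy in the gas phase, raises the barrier, counted from the reactant at its lowest located minimum, by 5.3 kcal/mol. In the remaining comparison, going from B3LYP-D3(BJ)/def2-SVP to ωB97X-D/def2-TZVP//B3LYP-D3(BJ)/def2-SVP, in electronic energy in the gas phase, raises the barrier, counted from the reactant at its lowest located minimum, by 6.4 kcal/mol.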